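How high is the barrier when this aryl ring swings through the plane of its neighbour? We sketch the molecule on the board: `Cc1nn(-c2ccccc2)c2n[c:4]([CH3:6])[c:9](-[c:1]3[cH:7]ccc[c:10]3[CH3:2])[c:3]([CH3:5])c12`. We put a finger on C1-C9, the bond from the aryl ring to the pyridine ring, which is fused to a pyrazole ring carrying a methyl group and a phenyl group. The step is a turn about the bond that joins two aromatic rings, through the plane. Around C1-C9, C4 bears a methyl group, C3 bears a methyl group, C10 bears a methyl group and C7 bears a hydrogen. OrbMol v2 (a neural network potential) yielded both energies and geometries. In the flat form C10 lines up with C3, and C7 with C4. A second flat form, C10 beside C4, was left out. A forecaster saw only this drawing and the motion, and we retell that reasoning here.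

The forecaster began from the ortho groups and reasoned that the two ring planes started close to right angles, with a small tilt allowed by the hydrogen on C7. The flat passage looked costly, with the methyl on C10 forced past the methyl on C3. That methyl on C3 seemed unable to lean away, for it sat in a bay beside the methyl on the pyrazole ring, which buttressed it. At the saddle point the forecaster pictured relief through distortion: a stretched central bond, bowed rings, bent exocyclic bonds and methyls rotating into a meshed arrangement. The hydrogen on C7 passing the methyl on C4 counted as a moderate extra cost. The estimate then started from a simple biaryl with the same contacts and added a further cost for the buttressing.

Now we turn to the calculation. The potential stands in for ωB97M-V/def2-TZVPD. We write the energies at the top of the board. Barriers count from the first minimum, in gas-phase electronic energy. The path runs over a 37.7 kcal/mol barrier. The barrier rests on a single starting conformer. The forecast of 25.0 kcal/mol for the barrier came out 12.7 kcal/mol too low. End minus start comes to 0.1 kcal/mol, and the two count as level.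

We move next to the central bond and the angle beside it. C1-C9 reads 1.51 Å at the top of the barrier, against 1.49 Å in the starting form and 1.49 Å in the final form. The angle C1-C9-C3 moves from 121° through 129° at the top of the barrier to 121°. Then we walk around the two edges of the passing rings. On the edge where C10 faces C3, the closest contact at the top of the barrier is H2···H5 at 1.96 Å. Where C7 passes C4, the nearest approach is H7···H6 at 2.06 Å. Last, we read the torsions off the board. The torsion C10-C1-C9-C4 measures 173° at the top of the barrier. At the top of the barrier the twist about C1-C9 comes to 12°; it is about 85° in the starting form and about 90° in the final form. On the twist at the start the forecaster named 87°, which is about 2° too wide.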